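I start with what the forecaster could see. It had the two drawn structures, the list of bonds that change, the level and the medium. It had no energy, no length and no bond order from the calculation.

The starting material is `CNC(N)C=C(C)C`. With labels the whole step is `C[C:5](C)=[CH:1][CH:3](N)[NH:7]C>>C[C:5](C)(/[CH:1]=[CH:3]\N)[NH:7]C`. I read the atoms off slowly. C3 bears two nitrogens: a primary amino group and N7, which carries a methyl group. C1 sits between C3 and C5. C5 bears two methyl groups. In the product `C[NH:7][C:5](C)(C)/[CH:1]=[CH:3]\N` the methylamino group stands on C5.

Now the bonds. N7-C5 forms. C3-N7 breaks. C5-C1 drops to a single bond. C3-C1 rises to a double bond. The reacting atoms are N7, C3, C1 and C5, so I count a ring of four atoms.

Next, the forecast. The forecaster pictured N7 as partly attached to both C3 and C5 in a bridged arrangement. It reasoned that the primary amino group on C3 would help the C3-N7 bond to stretch. It thought that the lone pair on N7 could reach toward C5 while the old bond was still partly intact. The forecaster judged that product and reactant would be roughly equal in stability. It argued that the two partial bonds involve similar carbons, so the saddle point should be central. It expected the breaking bond to be only slightly shorter than the forming one. For the barrier, the forecaster assumed a penalty for a shift of this kind in the gas phase. It expected a value above ordinary pericyclic ones but below that of a full heterolysis.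

Now I go through the calculation, item by item. I take geometry ahead of energy. I begin with the new bond. The optimised saddle point has an N7-C5 distance of 1.79 Å at the transition state. At the other end of the journey stands an N7-C5 distance of 1.49 Å at the product end of the path. On this length, the blind forecast of 2.20 Å for N7-C5 at the transition state was 0.41 Å too long.

I move to the old bond. It sets out from a C3-N7 distance of 1.47 Å at the reactant end of the path. The saddle point shows a C3-N7 distance of 1.66 Å at the transition state. The forecast of 2.10 Å for C3-N7 was 0.44 Å too long.

Lengths done. How far has each bond come? I need a convention here: the charges are IAO charges and the bond orders are of Wiberg's kind, in the IAO basis. In the calculation I find an N7-C5 bond order of 0.60 at the transition state and a C3-N7 bond order of 0.75. In terms of progress, N7-C5 has covered 62% of the way to its product bond order. For its partner, C3-N7 has covered 23% of the way to its product bond order. As for the sequence, along the path C3-N7 lags behind N7-C5. The carbon skeleton comes with a C5-C1 bond order of 1.20 at the transition state and a C3-C1 bond order of 1.05. One figure for both bonds: on average the two forming and breaking bonds stand at 43% of their change in bond order. Where on the path does that put the saddle point? Regarding its position, the blind forecast that the transition state would be central holds: the saddle point is central.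

I glance at the charges. N7 carries -0.41 e on N7 at the reactant end of the path and -0.26 e on N7 at the transition state. C5 carries 0.04 e on C5 at the reactant end of the path and 0.20 e on C5 at the transition state.

Energy is what remains. A word on how I count: unless something else is named, an energy here is an electronic energy at B3LYP-D3(BJ)/def2-SVP in the gas phase, and a barrier is counted from the minimum at the reactant end of the path. Between the two ends the computed path has a -7.1 kcal/mol reaction energy in electronic energy between the minima at the two ends of the path at B3LYP-D3(BJ)/def2-SVP in the gas phase. At this level, the product lies further below the reactant than the forecaster's guess of roughly equal stability suggested. The climb to the four-membered ring comes out as a 67.5 kcal/mol barrier in electronic energy above the minimum at the reactant end of the path at B3LYP-D3(BJ)/def2-SVP in the gas phase. Against that number, the blind forecast of 33.0 kcal/mol for the barrier in electronic energy above the minimum at the reactant end of the path at B3LYP-D3(BJ)/def2-SVP in the gas phase was 34.5 kcal/mol too low.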